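The bonds to be made and broken are named by the atom labels of `C=[CH:2][CH:7](C(C)[C:4](O)=[O:1])[OH:5]>>C=[CH:2][C:4](O)(C(C)[CH:7]=[O:5])[OH:1]`. The class of this step gathers steps that start from one molecule, drawn from two public data sets and recomputed alike, in each of which, as here, a carbon-carbon bond forms, a hydrogen-oxygen bond forms, a carbon-carbon bond breaks, a hydrogen-oxygen bond breaks, a carbon-oxygen single bond becomes a double bond and a carbon-oxygen double bond becomes a single bond. The class takes in which changing bonds share an atom and leaves out all else in a structure; in size the members go up to 10 non-hydrogen atoms.

C4-C2 and O1-H5 are the bonds to make, C7-C2 and O5-H5 the bonds to break. The reactant is a carboxylic acid that also carries a secondary alcohol. C4 is the acid carbon, doubly bonded to O1 and bearing a hydroxyl group. C7 is the alcohol carbon, bearing O5, one hydrogen and a vinyl group attached through C2. One carbon stands between C4 and C7, a methine carbon with a methyl group. C2 is the inner carbon of the vinyl group, with one hydrogen and a methylene end. H5 is the hydroxyl hydrogen on O5. In the same step the vinyl group passes from C7 to C4 through C2, and H5 passes from O5 to O1. C7-O5 rises to a double bond and C4-O1 drops to a single bond. At the saddle point the reacting atoms form a ring of six atoms. The product is an aldehyde with C7 as its carbonyl carbon, and C4 now bears two hydroxyl groups and the vinyl group, a geminal diol.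

On geometries from B3LYP-D3(BJ)/def2-SVP throughout: electronic energies in the gas phase, with barriers from the minimum at the reactant end of the path. 69.9 kcal/mol at B3LYP-D3(BJ)/def2-SVP, 74.5 kcal/mol at ωB97M-V/def2-TZVP: this step's barrier moves by +4.6 kcal/mol between the two. The 178 steps of its class computed alike show +4.3 kcal/mol in the median for that change, eight of ten between +1.9 kcal/mol and +7.0 kcal/mol: this step lies inside that span. For a next step of this class computed alike, add the class's median to its barrier at B3LYP-D3(BJ)/def2-SVP and allow 2.7 kcal/mol either way for the barrier at ωB97M-V/def2-TZVP: eight of ten or more of the counted steps lay inside. This step's own barriers, 69.9 kcal/mol at B3LYP-D3(BJ)/def2-SVP and 74.5 kcal/mol at ωB97M-V/def2-TZVP, differ by 4.6 kcal/mol; once the median is added the distance is 0.3 kcal/mol (the sum: 74.2 kcal/mol): within the allowance. This step belongs to the 178 steps counted.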